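`c1cc([C:9](c2ccncc2)=[O+:8][O-:4])ccn1.[OH2:1]`

Two pyridine rings sit on the reacting carbon, C9, in the reaction in front of you: `c1cc([C:9](c2ccncc2)=[O+:8][O-:4])ccn1.[OH2:1]>>c1cc([C:9](c2ccncc2)([O:8][OH:4])[OH:1])ccn1`. The step drawn here, read from left to right, is an addition of the O-H bond of a single water or alcohol molecule across a carbonyl oxide, computed in the gas phase.

What do you have on the left? One molecule is the carbonyl oxide `[O-:4][O+:8]=[C:9](c1ccncc1)c1ccncc1`. Each of its two six-membered rings is joined to C9 through the ring carbon opposite the ring nitrogen. The remaining neighbour of C9 is O8, joined to it by a double bond. O8 carries the formal plus charge, and its other neighbour, O4, is a terminal oxygen with the formal minus charge. The second molecule is water, `[OH2:1]`, in which O1 bears H1 and one unnamed hydrogen.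

What stands on the right? You find one neutral molecule, `[OH:4][O:8][C:9]([OH:1])(c1ccncc1)c1ccncc1`. Which bonds are new? C9-O1 forms, and O4-H1 forms. Which bond is gone? O1-H1 breaks: H1 passes from O1 to O4. C9-O8 drops to a single bond.

What does C9 carry now? It has four single bonds, to the two rings, to O8 and to O1. O1 and its unnamed hydrogen make up a hydroxy group on C9. O8, O4 and H1 make up a hydroperoxy group on that same carbon. Where do the three oxygens of the product come from? O8 and O4 come from the carbonyl oxide, and O1 comes from the water.

One set of geometries, optimised at B3LYP-D3(BJ)/def2-SVP, serves both levels; all energies are electronic energies in the gas phase; each reaction energy is taken between the separate, relaxed molecules of the two sides. This step's reaction energy is -46.7 kcal/mol at M06-2X/def2-TZVP and -46.2 kcal/mol at ωB97M-V/def2-TZVP: the reaction energy shifts by +0.5 kcal/mol. Among the 95 steps counted for this class, the median shift is +1.6 kcal/mol, with eight of ten between +0.5 kcal/mol and +2.2 kcal/mol; among those counted, this step lies at the lower end of that span. With a further step of this class in hand, its reaction energy at M06-2X/def2-TZVP plus 1.6 kcal/mol stands for the one at ωB97M-V/def2-TZVP, usually to within 1.1 kcal/mol, that span's farthest reach from its median; it is the shift's spread that the margin measures: how near either level comes to the true value is another matter. Applied to this step, the rule turns -46.7 kcal/mol into -45.1 kcal/mol (plus 1.6 kcal/mol); the value computed at ωB97M-V/def2-TZVP is -46.2 kcal/mol, a gap of 1.1 kcal/mol, inside the margin.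

How often such an estimate holds was counted on some computed cases of the class; for further cases it may hold less often.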